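The bonds to be made are the two in `C/[CH:3]=[CH:7]/[CH:1]=[CH2:8].C/[N:5]=[CH:9]/C1CC1>>C[C@H:3]1[CH:7]=[CH:1][CH2:8][C@@H:9](C2CC2)[N:5]1C`: C8-C9 and C3-N5. In the same step C9-N5 drops to a single bond, C7-C3 drops to a single bond, C8-C1 drops to a single bond, and C1-C7 rises to a double bond. The partner `[CH2:8]=[CH:1]/[CH:7]=[CH:3]/C` brings C3, C7, C1 and C8, and the partner `C/[N:5]=[CH:9]/C1CC1` brings N5 and C9, with the cyclopropyl group on C9. As drawn, from left to right, this step is a hetero-Diels-Alder reaction of a diene with a heterodienophile. At the saddle point the reacting atoms form a ring of six atoms, and the transition state is endo, with cyclopropyl as the reference group.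

A sceptic asks what has to be known before a barrier means anything. Which kind of energy is quoted? Counted from where, at which level, in which medium? The setting, unless another is named: electronic energy, ωB97M-V/def2-TZVP//B3LYP-D3(BJ)/def2-SVP, the gas phase, with a barrier measured from the separated molecules. The climb to the saddle point then stands at a 26.8 kcal/mol barrier at ωB97M-V/def2-TZVP//B3LYP-D3(BJ)/def2-SVP in the gas phase, in electronic energy, above the separated molecules.

What happens to that figure once the vibrations enter? With zero-point energy included, the calculation has a 28.8 kcal/mol barrier at ωB97M-V/def2-TZVP//B3LYP-D3(BJ)/def2-SVP in the gas phase, in electronic energy with zero-point energy, above the separated molecules. The next quantity needs a definition. The enthalpy of activation is the difference in enthalpy between the transition state and the reactants. Its value here is a 27.8 kcal/mol barrier at ωB97M-V/def2-TZVP//B3LYP-D3(BJ)/def2-SVP in the gas phase, in enthalpy, above the separated molecules.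

And in free energy? The harmonic treatment yields a 42.5 kcal/mol barrier at ωB97M-V/def2-TZVP//B3LYP-D3(BJ)/def2-SVP in the gas phase, in free energy (harmonic, 1 atm), above the separated molecules. Does the handling of the low modes matter? The Grimme treatment yields a 42.8 kcal/mol barrier at ωB97M-V/def2-TZVP//B3LYP-D3(BJ)/def2-SVP in the gas phase, in free energy (low modes after Grimme, 1 atm), above the separated molecules. What of the standard state? The harmonic figure for it becomes a 40.6 kcal/mol barrier at ωB97M-V/def2-TZVP//B3LYP-D3(BJ)/def2-SVP in the gas phase, in free energy (harmonic, 1 M), above the separated molecules. With the Grimme treatment, the computed value is a 40.9 kcal/mol barrier at ωB97M-V/def2-TZVP//B3LYP-D3(BJ)/def2-SVP in the gas phase, in free energy (low modes after Grimme, 1 M), above the separated molecules.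

Now keep the geometries and ask what the choice of level does. On the geometries optimised at B3LYP-D3(BJ)/def2-SVP, the saddle point's and those of the minima on both sides, the barrier in electronic energy above the separated molecules in the gas phase comes to 21.3 kcal/mol at B3LYP-D3(BJ)/def2-SVP, 26.3 kcal/mol at M06-2X/def2-TZVP, 19.1 kcal/mol at PBE0-D3(BJ)/def2-SVP and 26.8 kcal/mol at ωB97M-V/def2-TZVP. Set against the level of the geometries, from B3LYP-D3(BJ)/def2-SVP to M06-2X/def2-TZVP//B3LYP-D3(BJ)/def2-SVP the barrier, counted from the separated molecules, rises by 5.0 kcal/mol; both barriers are in electronic energy in the gas phase. On the same comparison, from B3LYP-D3(BJ)/def2-SVP to PBE0-D3(BJ)/def2-SVP//B3LYP-D3(BJ)/def2-SVP the barrier, counted from the separated molecules, falls by 2.2 kcal/mol; both barriers are in electronic energy in the gas phase.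

What does a continuum around the molecules change? For the first solvent, at B3LYP-D3(BJ)/def2-SVP, in electronic energy, a conductor-like polarizable continuum model of acetonitrile in place of the gas phase raises the barrier, counted from the separated molecules, by 1.8 kcal/mol. The second model of that solvent tells its own story: at B3LYP-D3(BJ)/def2-SVP, in electronic energy, the SMD (solvation model based on density) continuum model of acetonitrile in place of the gas phase raises the barrier, counted from the separated molecules, by 1.5 kcal/mol. For the other solvent, at B3LYP-D3(BJ)/def2-SVP, in electronic energy, a conductor-like polarizable continuum model of toluene in place of the gas phase moves the barrier, counted from the separated molecules, by 1.0 kcal/mol: the two values count as about the same. Its second model completes the set: at B3LYP-D3(BJ)/def2-SVP, in electronic energy, the SMD (solvation model based on density) continuum model of toluene in place of the gas phase raises the barrier, counted from the separated molecules, by 1.2 kcal/mol.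

Where does the step lead? It ends at `C[C@H:3]1[CH:7]=[CH:1][CH2:8][C@@H:9](C2CC2)[N:5]1C`, the ring closed through C8-C9 and C3-N5. The geometry's level finds a reaction energy of -24.0 kcal/mol at B3LYP-D3(BJ)/def2-SVP in the gas phase, in electronic energy, between the minima at the two ends of the path. The home level finds a reaction energy of -26.1 kcal/mol at ωB97M-V/def2-TZVP//B3LYP-D3(BJ)/def2-SVP in the gas phase, in electronic energy, between the minima at the two ends of the path.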